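The bonds to be made and broken, named by their labels, can all be read from this reaction: `Brc1ccc([C:4]2=[CH:8][CH2:6][C:5](=[O:3])[CH2:1]2)cc1>>[O+:3]#[C-:5].Brc1ccc([C:4]([CH:8]=[CH2:6])=[CH2:1])cc1`. The step drawn here, read from left to right, is a cheletropic loss of carbon monoxide from a cyclic ketone to a diene.

Start with the reactant, `Brc1ccc([C:4]2=[CH:8][CH2:6][C:5](=[O:3])[CH2:1]2)cc1`. What is it? A five-membered carbon ring, which you walk round as C4, C8, C6, C5, C1 and back to C4. C5 is the carbonyl carbon, doubly bonded to O3. C1 and C6, the two ring atoms on either side of C5, are methylene groups with two hydrogens each. C4 and C8 share the one carbon-carbon double bond of this ring. C8 carries one hydrogen, and C4 carries the aryl group, a phenyl ring with bromine para to its point of attachment. That aryl group is the only substituent on the five-membered ring.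

Which bonds break? Two of them, C6-C5 and C1-C5: these are the two ring bonds that tie the carbonyl carbon to its carbon neighbours. Which bonds form between atoms that were apart? None. Every other change is a change of order between atoms already bonded.

What does that leave on the carbon side? The diene `Brc1ccc([C:4]([CH:8]=[CH2:6])=[CH2:1])cc1`: C6-C8 rises to a double bond, C4-C1 rises to a double bond, and C8-C4 drops to a single bond, which leaves C1 and C6 as methylene ends and C4 still bearing the aryl group. And the other fragment? C5-O3 rises to a triple bond, and C5, now bound to O3 alone, is the carbon of carbon monoxide, `[O+:3]#[C-:5]`.

B3LYP-D3(BJ)/def2-SVP, gas phase, for energies, geometries and harmonic frequencies alike; in this class one molecule passes through the saddle point, and both barriers count from the reactant at its lowest located minimum. Vibrations keep half a quantum each even at absolute zero: the zero-point energy; its change on the way to the saddle point goes into the barrier. The barrier goes from 54.4 kcal/mol in electronic energy to 52.0 kcal/mol with zero-point energy: by -2.4 kcal/mol. In the 383 reactions counted for this class the median correction is -2.5 kcal/mol, four in five from -2.8 kcal/mol to -2.3 kcal/mol. A margin of 0.3 kcal/mol around the electronic barrier less 2.5 kcal/mol took in at least four in five of these reactions: keep it for a further reaction. Here: 51.9 kcal/mol with the median correction, 52.0 kcal/mol by the calculation: 0.1 kcal/mol apart, inside the margin.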